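A: On seeing `F/[CH:5]=[C:11](Cl)/[CH:2]=[CH:1]\[CH:4]=[CH:8]/[CH3:9]>>F[CH2:5]/[C:11](Cl)=[CH:2]\[CH:1]=[CH:4]/[CH:8]=[CH2:9]` the forecaster thought of one hydrogen travelling the length of a conjugated chain.

B: Between which atoms does it travel?

A: H9 starts on C9, the methyl carbon at one end of the chain, and ends on C5, the carbon that bears the fluorine at the other. C11, next to C5, bears the chlorine. H9-C9 breaks and H9-C5 forms. C9-C8, C4-C1 and C2-C11 each rise to a double bond, while C8-C4, C1-C2 and C11-C5 each drop to a single bond. The step drawn here, read from left to right, is a [1,7]-sigmatropic hydrogen shift.

B: What did the forecaster make of the two ends of that change?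

A: The forecaster reasoned that trading a conjugated halo alkene and an internal methyl group for a terminal vinyl group and an allylic fluoride would be uphill. It expected a late transition state for that reason. The forming bond to C5 should then be a little shorter than the breaking bond to C9.

B: And the height of the climb?

A: The forecaster reasoned that the chain would have to coil and that the hydrogen would have to bridge a long gap. It expected the chlorine on C11 and the uphill balance to add to that cost. Both partial bonds to H9 should be stretched past normal length.

B: Then let us have the energies.

A: What follows is electronic energy at M06-2X/def2-TZVP on geometries from B3LYP-D3(BJ)/def2-SVP in the gas phase wherever nothing else is named, with each barrier counted from the minimum at the reactant end of the path. In the calculation, the barrier in electronic energy above the minimum at the reactant end of the path in the gas phase, always with the saddle point and the minima on both sides as optimised at B3LYP-D3(BJ)/def2-SVP, comes to 19.3 kcal/mol at B3LYP-D3(BJ)/def2-SVP, 20.7 kcal/mol at B3LYP/6-31G(d), 19.0 kcal/mol at PBE0-D3(BJ)/def2-TZVP, 27.3 kcal/mol at ωB97M-V/def2-TZVP and 25.7 kcal/mol at M06-2X/def2-TZVP. The blind forecast of 26.0 kcal/mol for the barrier in electronic energy above the minimum at the reactant end of the path at M06-2X/def2-TZVP//B3LYP-D3(BJ)/def2-SVP in the gas phase was 0.3 kcal/mol too high, which counts as a hit.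

B: And the two ends of the path?

A: They stand apart by a 2.4 kcal/mol reaction energy in electronic energy between the minima at the two ends of the path at M06-2X/def2-TZVP//B3LYP-D3(BJ)/def2-SVP in the gas phase.

B: Does a polar medium move the barrier?

A: Going from the gas phase to the SMD (solvation model based on density) continuum model of acetonitrile at B3LYP-D3(BJ)/def2-SVP, in electronic energy, moves the barrier, counted from the reactant at its lowest located minimum, by 0.1 kcal/mol, which counts as about the same.

B: Turn to the hydrogen in flight. What does the saddle point look like around H9?

A: The optimised structure has an H9-C5 distance of 1.36 Å at the transition state. The forecast of 1.38 Å for H9-C5 was 0.02 Å too long, which counts as a hit. On the side of the methyl carbon it has an H9-C9 distance of 1.37 Å. The forecast of 1.43 Å for H9-C9 was 0.06 Å too long, which counts as a hit.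

B: What motion carries H9 across?

A: The saddle point has a single imaginary frequency of 1429i cm-1. Within that motion, of the stretching of the two forming and breaking bonds in the imaginary mode, H9-C5 makes up 51%.

B: How far have the bonds come by then?

A: Charges are IAO charges and bond orders are Wiberg bond orders in the IAO basis, at B3LYP-D3(BJ)/def2-SVP. Around H9 the computed values are H9-C5 with a bond order of 0.45 at the transition state and H9-C9 with a bond order of 0.45. Toward the methyl end the chain has C9-C8 with a bond order of 1.37 and C8-C4 with a bond order of 1.45. Toward the fluorine end it has C11-C5 with a bond order of 1.28 and C2-C11 with a bond order of 1.42.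

B: And as a share of the whole change?

A: H9-C5 has covered 49% of the way to its product bond order, and H9-C9 has covered 52% of the way to its product bond order. The two forming and breaking bonds have made 51% of their change in bond order on average, with a synchronicity of 0.97 at the transition state. The blind forecast that the transition state would be late does not hold: this is a central transition state.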